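In `C[NH:8][C:4](=O)[O:6][CH:2]=O` the nitrogen N8 carries a methyl group and one hydrogen and is bonded to the carbonyl carbon C4. C4 bears its own carbonyl oxygen and the bridging oxygen O6. O6 in turn is bonded to C2, the carbon of a formyl group, which holds one hydrogen and a carbonyl oxygen.

What has to happen for `C[NH:8][CH:2]=O` and `O=[C:4]=[O:6]` to come out of this chain? N8-C2 forms, while C2-O6 breaks and C4-N8 breaks. C4-O6, drawn single in the reactant, rises to a double bond in carbon dioxide. The formyl group thus passes from oxygen to nitrogen, and the piece between them leaves.

Which shape does the saddle point take? The reacting atoms N8, C4, O6 and C2 form a ring of four atoms there.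

How high is the climb to that ring? A convention comes before any energy: barriers are counted from the minimum at the reactant end of the path; unless something else is named they are given in electronic energy, in the gas phase, at B3LYP-D3(BJ)/def2-SVP. At the level that gave the structures, the step has a barrier in electronic energy above the minimum at the reactant end of the path at B3LYP-D3(BJ)/def2-SVP in the gas phase that comes to 34.4 kcal/mol. And where does the path end? The separation into formamide and carbon dioxide comes with a -10.0 kcal/mol reaction energy in electronic energy between the minima at the two ends of the path at B3LYP-D3(BJ)/def2-SVP in the gas phase.

How does the number move when the same saddle point and the same minima on both sides are evaluated by single points at other levels? The nearest relative by name comes next. It yields a barrier in electronic energy above the minimum at the reactant end of the path at B3LYP/def2-SVP//B3LYP-D3(BJ)/def2-SVP in the gas phase that comes to 35.6 kcal/mol. Against the starting value, going from B3LYP-D3(BJ)/def2-SVP to B3LYP/def2-SVP//B3LYP-D3(BJ)/def2-SVP, in electronic energy in the gas phase, raises the barrier, counted from the minimum at the reactant end of the path, by 1.3 kcal/mol. For the two ends of the path this level has a -10.0 kcal/mol reaction energy in electronic energy between the minima at the two ends of the path at B3LYP/def2-SVP//B3LYP-D3(BJ)/def2-SVP in the gas phase.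

What does the second level in the series return? Here the calculation finds a barrier in electronic energy above the minimum at the reactant end of the path at M06-2X/def2-TZVP//B3LYP-D3(BJ)/def2-SVP in the gas phase that comes to 35.5 kcal/mol. In terms of the shift, going from B3LYP-D3(BJ)/def2-SVP to M06-2X/def2-TZVP//B3LYP-D3(BJ)/def2-SVP, in electronic energy in the gas phase, raises the barrier, counted from the minimum at the reactant end of the path, by 1.1 kcal/mol. The accompanying value for the whole step is a -9.3 kcal/mol reaction energy in electronic energy between the minima at the two ends of the path at M06-2X/def2-TZVP//B3LYP-D3(BJ)/def2-SVP in the gas phase.

What remains is the third single-point level. For the ends of the path it returns a -10.6 kcal/mol reaction energy in electronic energy between the minima at the two ends of the path at ωB97M-V/def2-TZVP//B3LYP-D3(BJ)/def2-SVP in the gas phase. The climb to the four-membered ring of reacting atoms comes out as a barrier in electronic energy above the minimum at the reactant end of the path at ωB97M-V/def2-TZVP//B3LYP-D3(BJ)/def2-SVP in the gas phase that comes to 33.4 kcal/mol. As for the shift, going from B3LYP-D3(BJ)/def2-SVP to ωB97M-V/def2-TZVP//B3LYP-D3(BJ)/def2-SVP, in electronic energy in the gas phase, moves the barrier, counted from the minimum at the reactant end of the path, by 1.0 kcal/mol, which counts as about the same.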